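Look at this step with me: `O=[c:9]1[o:1][c:3](-c2cccc(F)c2)[n:2][n:7]1C1CC1>>O=[C:9]=[O:1].Fc1cccc([C:3]#[N+:2][N-:7]C2CC2)c1`. The first thing the forecaster thought about was the ring, and it reasoned that the delocalisation across that ring would be lost on the way to the products.

Before you follow that thought, read the drawing. The ring has five atoms. C3 bears the fluorophenyl group, N7 bears the cyclopropyl group, and C9 bears a carbonyl oxygen outside the ring. Two ring bonds break, C3-O1 and N7-C9. No new bond forms between separate atoms. C9 leaves with O1 as carbon dioxide, and C3, N2 and N7 remain as a chain of three atoms with the aryl group at one end and the cyclopropyl group at the other. In that chain N2 carries a formal plus and N7 a formal minus. As drawn, from left to right, this step is a loss of carbon dioxide from a 1,3,4-oxadiazol-2(3H)-one to a nitrile imine.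

So what would somebody with only these drawings make of the barrier? The forecaster argued that the reactant would give up its ring delocalisation. It reasoned that the product side would hold a high-energy dipole. The forecaster concluded that the step should be endothermic on the electronic surface. It judged that the climb should pay for both of those costs, and it put a figure on that climb.

And the two breaking bonds? The forecaster reasoned that the aryl group on C3 and the lone pair of N2 should ease positive character at C3 during the stretch of C3-O1. It argued that O1 would belong to a developing carbon dioxide. The forecaster thought that N7-C9 should resist as an amide-like bond. It reasoned that donation from N7 into the carbonyl would strengthen that bond, and it expected the cyclopropyl group to add some donation. From this you would expect C3-O1 to stretch further of the two, and the forecaster chose a length for each.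

Where on the path should the saddle point lie? The forecaster reasoned that an uphill step should have product-like features at its transition state. It expected near-linear carbon dioxide and a contracted C3-N2 to be well developed at the moment of ring opening. The forecaster concluded that the transition state should be late.

Now you can turn to the calculation. For the energies, unless something else is named, barriers are counted from the reactant at its lowest located minimum and given in electronic energy, in the gas phase, at ωB97M-V/def2-TZVP//B3LYP-D3(BJ)/def2-SVP. What does the whole step cost? Between its two sides the calculation places a 51.8 kcal/mol reaction energy in electronic energy between the separate, relaxed molecules of the two sides at ωB97M-V/def2-TZVP//B3LYP-D3(BJ)/def2-SVP in the gas phase.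

How high is the saddle point? The barrier in electronic energy above the reactant at its lowest located minimum in the gas phase, always with the saddle point and the minima on both sides as optimised at B3LYP-D3(BJ)/def2-SVP, comes to 55.7 kcal/mol at B3LYP-D3(BJ)/def2-SVP, 56.6 kcal/mol at B3LYP-D3(BJ)/6-31G(d), 52.9 kcal/mol at B3LYP-D3(BJ)/def2-TZVP, 61.1 kcal/mol at ωB97X-D/def2-TZVP and 62.4 kcal/mol at ωB97M-V/def2-TZVP. The blind forecast of 40.0 kcal/mol for the barrier in electronic energy above the reactant at its lowest located minimum at ωB97M-V/def2-TZVP//B3LYP-D3(BJ)/def2-SVP in the gas phase came out 22.4 kcal/mol too low.

Next, the geometry, one bond at a time. The optimised structures give C3-O1 at 1.36 Å at the reactant end of the path and C3-O1 at 2.46 Å at the transition state. The forecast of 2.10 Å for C3-O1 came out 0.36 Å too short.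

What of the bond from N7 to the carbonyl carbon? Here the path starts from N7-C9 at 1.37 Å at the reactant end of the path and arrives at N7-C9 at 1.68 Å at the transition state. The forecast of 1.85 Å for N7-C9 came out 0.17 Å too long.

Lengths are one measure, and you need a second one. Here, the bond orders are of Wiberg's kind, in the IAO basis and the charges are IAO charges, at B3LYP-D3(BJ)/def2-SVP. Look at the saddle point with that measure in hand: the bond order of N7-C9 at the transition state, 0.59, is larger than that of C3-O1, 0.12. Alongside these two, the same structure has a C3-N2 bond order of 2.19 at the transition state, a C9-O1 bond order of 1.59 and an N2-N7 bond order of 1.28.

Where does the charge sit? Take the ring oxygen: the path opens with O1 with a charge of -0.31 e at the reactant end of the path and the saddle point has O1 with a charge of -0.52 e at the transition state. Its partner in the carbon dioxide unit goes from C9 with a charge of 0.53 e at the reactant end of the path to C9 with a charge of 0.58 e at the transition state.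

How does the path run, then? The path runs in one stage. Within that path, along the path C3-O1 changes before N7-C9. How far has each breaking bond come at the saddle point? C3-O1 has made 89% of its change in bond order at the transition state. For the second bond, N7-C9 has made 49% of its change in bond order. The two breaking bonds have made 69% of their change in bond order on average. The blind forecast that the transition state would be late holds: this is a late transition state.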